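Question: for the hydrogen shift `CC(C)C[C:8](=[CH2:4])/[CH:1]=[CH:3]\[CH3:9]>>CC(C)C/[C:8]([CH3:4])=[CH:1]/[CH:3]=[CH2:9]`, what did a forecast made from the structures alone say about the barrier, the two carbon-hydrogen distances and the position of the transition state, and what does the calculation give for each item?

The forecaster could see the two drawn structures, the list of bonds that change, and the level and medium asked for. It could see no energy, no distance and no bond order. The drawings themselves say this. In the reactant `[CH2:4]=[C:8](/[CH:1]=[CH:3]\[CH3:9])CC(C)C` the hydrogen H9 sits on the methyl carbon C9. C9 is bonded to C3, C3 is doubly bonded to C1, C1 is bonded to C8, and C8 is doubly bonded to the methylene carbon C4. C8 also carries the isobutyl group. In the product `[CH2:9]=[CH:3]/[CH:1]=[C:8](\[CH3:4])CC(C)C` the former H9 stands on C4, which has become a methyl group, and C9 is now a terminal methylene. Along the way H9-C9 breaks and H9-C4 forms. C9-C3 rises to a double bond and C1-C8 rises to a double bond. C3-C1 drops to a single bond and C8-C4 drops to a single bond.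

From this the forecaster reasoned as follows. It pictured the hydrogen passing from one end of the five-carbon chain to the other in one act, bound in part to both ends while the double bonds move along. The forecaster argued that both ends of the migration are carbon atoms of like character, so the transition state should be central. The forecaster thought that the product would lie somewhat below the reactant. On that ground it expected the breaking bond to C9 to be a little shorter at the saddle point than the forming bond to C4. For the barrier, the forecaster reasoned that the open chain would have to bend until its ends come close and that the hydrogen would have to bridge the gap between them. The isobutyl group was thought to be a spectator that would trim the cost only slightly.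

Now the answer from the calculation, item by item, beginning with geometry. In the reactant the bond that is to break starts from an H9-C9 distance of 1.10 Å at the reactant end of the path. The optimised saddle point has an H9-C9 distance of 1.43 Å at the transition state. The forecast of 1.40 Å for H9-C9 is 0.03 Å shorter than the calculated value and counts as a hit. The bond to the other chain end shows an H9-C4 distance of 1.44 Å, and it ends as an H9-C4 distance of 1.10 Å at the product end of the path. On this distance, the blind forecast of 1.46 Å for H9-C4 at the transition state is 0.02 Å longer than the calculated value and counts as a hit.

The next item is how far each bond has come at the saddle point. A convention is needed here: by bond order is meant the Wiberg bond order in the IAO basis, by charge the IAO charge, at B3LYP-D3(BJ)/def2-SVP. The hydrogen is held by H9-C9 with a bond order of 0.47 at the transition state and by H9-C4 with a bond order of 0.46. Expressed as progress, H9-C9 has made 51% of its change in bond order, and H9-C4 has made 48% of its change in bond order. The carbon chain has C9-C3 with a bond order of 1.38, C3-C1 with a bond order of 1.47 and C1-C8 with a bond order of 1.42. The remaining link is C8-C4 with a bond order of 1.36. As to the course of the path, the path has a single stage, and along the path H9-C9 and H9-C4 change together. Regarding position, the blind forecast that the transition state would be central holds: the transition state is central.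

The energies remain. Their convention comes before any value: energies are given in electronic energy at ωB97M-V/def2-TZVP//B3LYP-D3(BJ)/def2-SVP in the gas phase, unless something else is named, and a barrier is counted from the minimum at the reactant end of the path. Between the two ends of the path the computed structures yield a reaction energy in electronic energy between the minima at the two ends of the path at ωB97M-V/def2-TZVP//B3LYP-D3(BJ)/def2-SVP in the gas phase that comes to -1.4 kcal/mol. With the functional of the geometry optimisation itself, the climb appears as a barrier of 31.6 kcal/mol in electronic energy above the minimum at the reactant end of the path at B3LYP-D3(BJ)/def2-SVP in the gas phase. At the reference level the saddle point stands at a barrier of 35.7 kcal/mol in electronic energy above the minimum at the reactant end of the path at ωB97M-V/def2-TZVP//B3LYP-D3(BJ)/def2-SVP in the gas phase. The blind forecast of 34.0 kcal/mol for the barrier in electronic energy above the minimum at the reactant end of the path at ωB97M-V/def2-TZVP//B3LYP-D3(BJ)/def2-SVP in the gas phase lies 1.7 kcal/mol under the calculated value and counts as a hit.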